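`C[CH:4]([C:8](N)=O)[CH:3]1C[CH2:7]1`

I start with what is drawn. C4 carries a methyl group and the amide carbon C8. Next to it stands C3, a carbon of a three-membered ring, and C7 is a methylene of that ring. The reaction is `C[CH:4]([C:8](N)=O)[CH:3]1C[CH2:7]1>>C/[CH:4]=[CH:3]\C[CH2:7][C:8](N)=O`. I read the bonds off the two sides. C7-C8 forms. C4-C8 breaks. C3-C7 breaks, so the ring opens. C4-C3 rises to a double bond. The amide carbon therefore moves from C4 to C7.

What would one expect from these structures? The forecaster reasoned that this would be a thermal shift of a carbon across a ring bond. It reasoned that the migrating carbon would overlap poorly with the three-atom framework. The forecaster argued that no lone pair or charge would be there to ease the cost. It concluded that the opening of the ring should bring the barrier somewhat under that of an open-chain shift. The forecaster reasoned that C3-C7 would be the weakest bond involved and would lengthen first as C8 neared C7. It expected C4-C8 to break later and more abruptly. The forecaster concluded that the path would run in two stages through one transition state. It inferred that the ring would open and that the amide carbon would then complete its transfer. It judged that the transition state should lie near the middle of the path.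

Now I follow the path myself. Unless something else is named, an energy here is an electronic energy at B3LYP-D3(BJ)/def2-SVP in the gas phase, and a barrier is counted from the minimum at the reactant end of the path. By bond order is meant the Wiberg bond order in the IAO basis, by charge the IAO charge. I look at C7-C8, C4-C8 and C3-C7. 2% into the stretch of the path in which the bonds change, the electronic energy at B3LYP-D3(BJ)/def2-SVP in the gas phase stands at 40.6 kcal/mol above the minimum at the reactant end of the path; C7-C8 is 2.32 Å long (bond order 0.06), C4-C8 is 1.51 Å long (0.94), C3-C7 is 1.65 Å long (0.87).

Where does the transition state lie? The transition state comes at 49% of the stretch of the path in which the bonds change. On its position, the blind forecast that the transition state would be central holds: judged by how far the bond changes have come at the transition state, 53% on average (under 40% early, over 60% late), the transition state is central; the per cent of the stretch says where it lies on the way, which is another measure.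

Next, the height of that saddle point. The calculation gives a barrier in electronic energy above the minimum at the reactant end of the path at ωB97M-V/def2-TZVP//B3LYP-D3(BJ)/def2-SVP in the gas phase that comes to 83.7 kcal/mol. Beside it stands a barrier in electronic energy above the minimum at the reactant end of the path at B3LYP-D3(BJ)/def2-SVP in the gas phase that comes to 84.7 kcal/mol. The blind forecast of 52.0 kcal/mol for the barrier in electronic energy above the minimum at the reactant end of the path at B3LYP-D3(BJ)/def2-SVP in the gas phase came out 32.7 kcal/mol too low.

Do the bonds change together or one after the other? Along the path C4-C8 lags behind C3-C7. I pin that down with two marks on the path. C3-C7 reaches half of its change at 39% of the stretch of the path in which the bonds change, and C4-C8 reaches half of its change at 63% of that stretch. Turning to the two bonds at C7, the blind forecast that C3-C7 would change before C7-C8 along the path stays open: the calculation does not settle it. The forecast that the path would run in two stages does not hold: the path has a single stage.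

I return to the same three bonds, C7-C8, C4-C8 and C3-C7. 96% into the stretch of the path in which the bonds change, the electronic energy at B3LYP-D3(BJ)/def2-SVP in the gas phase stands at 39.5 kcal/mol above the minimum at the reactant end of the path; C7-C8 is 1.58 Å long (bond order 0.93), C4-C8 is 2.19 Å long (0.13), C3-C7 is 2.20 Å long (0.02). At 96% of that stretch the path is not yet at its end: the energy there lies 46.8 kcal/mol above the minimum at the product end of the path. The step has a reaction energy of -7.3 kcal/mol in electronic energy between the minima at the two ends of the path at B3LYP-D3(BJ)/def2-SVP in the gas phase.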